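`CC(C)(C)[C:5]1=[C-:2]C(C)(C)[NH2+:4]1`

A: Begin with the drawn ring. C5 carries a tert-butyl group, C2 carries the formal negative charge, and the carbon next to C2 holds two methyl groups. N4 bears two hydrogens and the formal positive charge. It is bonded to C5 and to that dimethyl carbon, so the ring has four atoms.

B: And what happens to that ring?

A: The step as drawn is `CC(C)(C)[C:5]1=[C-:2]C(C)(C)[NH2+:4]1>>CC(C)(C)[C:5]#[C:2]C(C)(C)[NH2:4]`. The N4-C5 bond breaks and the ring opens. C2-C5, drawn double in the ring, is drawn triple in the open chain, and both formal charges are gone there.

B: Where do the structures come from?

A: The saddle point and the minima on both sides were optimised at B3LYP-D3(BJ)/def2-SVP. Every other level here is a single point on those structures.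

B: Then three questions are open. How high is the barrier to opening this ring, what is the energy between the two ends, and how far do these numbers differ from level to level?

A: What follows is electronic energy at B3LYP-D3(BJ)/def2-SVP in the gas phase wherever nothing else is named, with each barrier counted from the minimum at the reactant end of the path. The ring opening has a barrier in electronic energy above the minimum at the reactant end of the path at B3LYP-D3(BJ)/def2-SVP in the gas phase that comes to 2.5 kcal/mol. The whole step carries a reaction energy of -49.1 kcal/mol in electronic energy between the minima at the two ends of the path at B3LYP-D3(BJ)/def2-SVP in the gas phase.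

B: Take the next level, with the structures kept. What does it give for the same two quantities?

A: For the ring opening the calculation has a barrier in electronic energy above the minimum at the reactant end of the path at M06-2X/def2-TZVP//B3LYP-D3(BJ)/def2-SVP in the gas phase that comes to 4.3 kcal/mol. Between the two ends stands a reaction energy of -50.7 kcal/mol in electronic energy between the minima at the two ends of the path at M06-2X/def2-TZVP//B3LYP-D3(BJ)/def2-SVP in the gas phase. In electronic energy in the gas phase, the change from B3LYP-D3(BJ)/def2-SVP to M06-2X/def2-TZVP//B3LYP-D3(BJ)/def2-SVP raises the barrier, counted from the minimum at the reactant end of the path, by 1.8 kcal/mol.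

B: And the remaining level, on those same structures? What are its two numbers, and what is its shift?

A: This ring opening now comes with a barrier in electronic energy above the minimum at the reactant end of the path at ωB97M-V/def2-TZVP//B3LYP-D3(BJ)/def2-SVP in the gas phase that comes to 3.6 kcal/mol. The whole step carries a reaction energy of -47.9 kcal/mol in electronic energy between the minima at the two ends of the path at ωB97M-V/def2-TZVP//B3LYP-D3(BJ)/def2-SVP in the gas phase. In electronic energy in the gas phase, the change from B3LYP-D3(BJ)/def2-SVP to ωB97M-V/def2-TZVP//B3LYP-D3(BJ)/def2-SVP raises the barrier, counted from the minimum at the reactant end of the path, by 1.1 kcal/mol.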